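`C/[CH:8]=[C:5](N)\[N:2]=[CH:7]\C`

Both members are open chains in which C8, a carbon that carries a methyl group and a hydrogen, is doubly bonded to C5. C5 bears an amino group and is singly bonded to N2, and N2 is doubly bonded to C7, which carries a methyl group of its own. The hydrogen member is `C/[CH:8]=[C:5](N)\[N:2]=[CH:7]\C`, the hydroxy member `C/[C:7](O)=[N:2]/[C:5](N)=[CH:8]\C`.

What must happen? The two chain ends join: the new bond C7-C8 forms, and a ring of four atoms appears in the product, `C[CH:7]1[N:2]=[C:5](N)[CH:8]1C` or `C[CH:8]1[C:5](N)=[N:2][C:7]1(C)O`. The varied group sits on C7, an atom that takes part in the bond being made. In one member it is a hydrogen, in the other a hydroxy group.

What would one expect from this change? The forecaster pictured C8 as the nucleophilic end and C7 as the electrophilic end of the closure. It reasoned that an oxygen lone pair on C7 would feed into the double bond to N2 and would stabilise the open chain. The forecaster argued that this conjugation would be given up as C7 becomes tetrahedral, and that its price would be paid on the way to the saddle point. The forecaster thought that a hydroxy and a methyl group on one ring carbon would add a further penalty. It therefore expected the hydrogen member to have the lower barrier, by a gap that it guessed.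

For what follows, energies are given in electronic energy at ωB97M-V/def2-TZVP//B3LYP-D3(BJ)/def2-SVP in the gas phase, unless something else is named, and a barrier is counted from the minimum at the reactant end of the path. On the ordering of the two, the blind forecast that the hydrogen member would have the lower barrier holds: the barrier in electronic energy above the minimum at the reactant end of the path at ωB97M-V/def2-TZVP//B3LYP-D3(BJ)/def2-SVP in the gas phase for the hydroxy member, 48.2 kcal/mol, is higher than that for the hydrogen member, 34.8 kcal/mol. The barrier in electronic energy above the minimum at the reactant end of the path at ωB97M-V/def2-TZVP//B3LYP-D3(BJ)/def2-SVP in the gas phase of the hydroxy member lies 13.4 kcal/mol above that of the hydrogen member. The blind forecast of 3.0 kcal/mol for the gap by which the hydrogen member would lie below the other, both barriers taken in electronic energy above the minimum at the reactant end of the path at ωB97M-V/def2-TZVP//B3LYP-D3(BJ)/def2-SVP in the gas phase, came out 10.4 kcal/mol too small.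

How do the two saddle points look along C7-C8? In the optimised structures, C7-C8 at the transition state of the hydrogen member, 2.19 Å, is shorter than that bond at the transition state of the hydroxy member, 2.24 Å. For the bond orders, the bond orders are of Wiberg's kind, in the IAO basis, at B3LYP-D3(BJ)/def2-SVP. By that count, the share of its change in bond order that C7-C8 has made at the transition state of the hydroxy member, 45%, is smaller than that at the transition state of the hydrogen member, 53%. As to the place on the path, the transition state is central in both members.

Where does each closure end? Between the two end points, the reaction energy in electronic energy between the minima at the two ends of the path at ωB97M-V/def2-TZVP//B3LYP-D3(BJ)/def2-SVP in the gas phase for the hydrogen member, -4.2 kcal/mol, is lower than that for the hydroxy member, 6.0 kcal/mol.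

What does the geometry's own method give for the two barriers? The calculation finds a barrier for the hydrogen member of 34.6 kcal/mol in electronic energy above the minimum at the reactant end of the path at B3LYP-D3(BJ)/def2-SVP in the gas phase. Beside it stands a barrier for the hydroxy member of 47.5 kcal/mol in electronic energy above the minimum at the reactant end of the path at B3LYP-D3(BJ)/def2-SVP in the gas phase.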